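In `COc1cccc([C:7]#[N+:3][S-:8])c1.C[C:6]#[C:9]Br>>COc1cccc(-[c:7]2[n:3][s:8][c:9](Br)[c:6]2C)c1` the bonds to be made are C7-C6 and S8-C9, and the drawing marks no pair of atoms as parted. C7 starts out triple-bonded to N3, and C6 starts out triple-bonded to C9. Both pairs end up as bonds of a new five-membered ring.

Which atom of one molecule meets which atom of the other? In the first molecule, S8 carries the formal negative charge, N3 carries the formal positive charge, and C7 bears the methoxyphenyl ring. In the second, C9 bears the bromine and C6 bears the methyl group. As drawn, C7 joins the methyl-bearing C6 and S8 joins the bromine-bearing C9, so the bromine ends up on the ring carbon bonded to sulfur. As drawn, from left to right, this step is a 1,3-dipolar cycloaddition of a nitrile sulfide to an alkyne.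

Where do the structures of this step come from? The saddle point and the minima on both sides were optimised at B3LYP-D3(BJ)/def2-SVP. The levels M06-2X/6-31G(d) and ωB97X-D/def2-SVP are single points on those geometries.

That leaves three open questions for this one saddle point. What does going to each of the other two levels do to the barrier? How high is the barrier at each of the three? And what is the reaction energy at each?

What follows is electronic energy at B3LYP-D3(BJ)/def2-SVP in the gas phase wherever nothing else is named, with each barrier counted from the separated molecules. Take the shifts in turn, starting with M06-2X/6-31G(d). In electronic energy in the gas phase, the change from B3LYP-D3(BJ)/def2-SVP to M06-2X/6-31G(d)//B3LYP-D3(BJ)/def2-SVP raises the barrier, counted from the separated molecules, by 4.5 kcal/mol. The second single-point level is ωB97X-D/def2-SVP. In electronic energy in the gas phase, the change from B3LYP-D3(BJ)/def2-SVP to ωB97X-D/def2-SVP//B3LYP-D3(BJ)/def2-SVP raises the barrier, counted from the separated molecules, by 3.9 kcal/mol.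

With the shifts settled, what are the barriers themselves? Starting from the level of the geometry, the values run as follows in the calculation: with the saddle point and the minima on both sides kept as optimised at B3LYP-D3(BJ)/def2-SVP, the barrier in electronic energy above the separated molecules in the gas phase comes to 10.9 kcal/mol at B3LYP-D3(BJ)/def2-SVP, 15.4 kcal/mol at M06-2X/6-31G(d) and 14.8 kcal/mol at ωB97X-D/def2-SVP.

What remains is the energy between the two sides of the drawn reaction, from the two starting molecules to the ring. The calculation finds a reaction energy in electronic energy between the separate, relaxed molecules of the two sides at B3LYP-D3(BJ)/def2-SVP in the gas phase that comes to -79.7 kcal/mol. Next comes a reaction energy in electronic energy between the separate, relaxed molecules of the two sides at M06-2X/6-31G(d)//B3LYP-D3(BJ)/def2-SVP in the gas phase that comes to -82.3 kcal/mol. The remaining single point gives a reaction energy in electronic energy between the separate, relaxed molecules of the two sides at ωB97X-D/def2-SVP//B3LYP-D3(BJ)/def2-SVP in the gas phase that comes to -85.4 kcal/mol.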